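Two bonds have to be made in `c1ccc([N+:3](=[CH2:5])[O-:8])cc1.COC[C:6]#[C:4]C>>COC[C:6]1=[C:4](C)[O:8][N:3](c2ccccc2)[CH2:5]1`: C5-C6 forms between the methylene carbon and the alkyne, and O8-C4 forms between the oxygen and the other alkyne carbon. What else has to give way on the board? C5-N3 drops to a single bond, and C6-C4 drops to a double bond. As drawn, from left to right, this step is a 1,3-dipolar cycloaddition of a nitrone to an alkyne.

Let us read the partners atom by atom. C6 carries the methoxymethyl group, C4 carries the methyl group, and the phenyl ring stays on N3. In the drawn product O8, N3, C5, C6 and C4 make up a ring of five atoms, with the double bond between C6 and C4.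

We have the saddle point and the minima on both sides optimised at B3LYP-D3(BJ)/def2-SVP, in the gas phase. Every other level we bring in is a single point on those geometries. At the saddle point the reacting atoms form a ring of five atoms. How high does this saddle point stand above the separated molecules at each level? And how far does each number stand from the one at the geometry's own level?

Unless the sentence names something else, read every energy as electronic energy at B3LYP-D3(BJ)/def2-SVP in the gas phase and every barrier as measured from the separated molecules. We begin at home, where the calculation places this step at a 4.6 kcal/mol barrier above the separated molecules, in electronic energy at B3LYP-D3(BJ)/def2-SVP in the gas phase. The next single point on our list brings a 12.3 kcal/mol barrier above the separated molecules, in electronic energy at B3LYP/def2-SVP//B3LYP-D3(BJ)/def2-SVP in the gas phase. Then we write up a 9.4 kcal/mol barrier above the separated molecules, in electronic energy at M06-2X/6-311+G(d,p)//B3LYP-D3(BJ)/def2-SVP in the gas phase. The last barrier on the board is a 7.1 kcal/mol barrier above the separated molecules, in electronic energy at PBE0-D3(BJ)/def2-TZVP//B3LYP-D3(BJ)/def2-SVP in the gas phase.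

Now the two ends of the step, product against reactants. We start again from the geometry's own level, with a reaction energy of -56.5 kcal/mol between the separate, relaxed molecules of the two sides, in electronic energy at B3LYP-D3(BJ)/def2-SVP in the gas phase. The next single point brings a reaction energy of -49.3 kcal/mol between the separate, relaxed molecules of the two sides, in electronic energy at B3LYP/def2-SVP//B3LYP-D3(BJ)/def2-SVP in the gas phase. After it we write up a reaction energy of -54.4 kcal/mol between the separate, relaxed molecules of the two sides, in electronic energy at M06-2X/6-311+G(d,p)//B3LYP-D3(BJ)/def2-SVP in the gas phase. The last entry in this column is a reaction energy of -57.5 kcal/mol between the separate, relaxed molecules of the two sides, in electronic energy at PBE0-D3(BJ)/def2-TZVP//B3LYP-D3(BJ)/def2-SVP in the gas phase.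

Back to the saddle point, then, and to our second question. We keep the same order of levels. Set against B3LYP-D3(BJ)/def2-SVP, B3LYP/def2-SVP//B3LYP-D3(BJ)/def2-SVP raises the barrier, counted from the separated molecules, by 7.7 kcal/mol; both barriers are in electronic energy in the gas phase. Next on the board, set against B3LYP-D3(BJ)/def2-SVP, M06-2X/6-311+G(d,p)//B3LYP-D3(BJ)/def2-SVP raises the barrier, counted from the separated molecules, by 4.8 kcal/mol; both barriers are in electronic energy in the gas phase. Finally, set against B3LYP-D3(BJ)/def2-SVP, PBE0-D3(BJ)/def2-TZVP//B3LYP-D3(BJ)/def2-SVP raises the barrier, counted from the separated molecules, by 2.5 kcal/mol; both barriers are in electronic energy in the gas phase.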